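How far along its path does the saddle point lie for `Brc1ccc([CH2:7][C:1][Cl:8])cc1>>Brc1ccc(/[CH:7]=[CH:1]\[Cl:8])cc1`, and does this step go with the others of its class?

Start with the bonds that have to be made and broken. H7-C1 forms. H7-C7 breaks. As drawn, from left to right, this step is a 1,2-shift of hydrogen in a singlet carbene.

Take the left side of the arrow atom by atom. C1 is the carbene carbon: as drawn it has two neighbours, Cl8 and C7, and it carries no hydrogen. C7 is a methylene carbon with four neighbours: C1, a carbon of the benzene ring, H7, and a second hydrogen that carries no label. The benzene ring has six carbons, with a bromine on the carbon para to the side chain. The molecule is neutral, and no formal charges are drawn.

Now the right side of the arrow. The former H7 stands on C1, so C1 has three neighbours: C7, Cl8 and the former H7. C7 also has three neighbours: C1, the ring carbon and the unnamed hydrogen. The C7-C1 bond rises to a double bond, and the product is an alkene with the chlorine at one end and the bromophenyl ring at the other. It is drawn with Cl8 and the ring on the same side of that double bond, and each alkene carbon holds one hydrogen.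

The account of the step runs like this. H7 moves from C7 to its neighbour C1 in a single step, and the C7-C1 bond rises to a double bond in the same step. Look next at what the reacting atoms bear. The carbon that receives the hydrogen, C1, carries the chlorine directly. The carbon that gives up the hydrogen, C7, carries the bromophenyl ring directly and keeps its second hydrogen. The ring, its bromine and the bond from the ring to C7 appear alike on both sides of the arrow, and Cl8 stays attached to C1 in both drawings. That leaves the question of how far H7 has travelled at the saddle point, and where this step stands among its like.

A bond's progress is the share made of its change in Wiberg bond order from end to end of the path; the energies, electronic, in the gas phase, at B3LYP-D3(BJ)/def2-SVP, count from the minimum at the reactant end of the path. 9.6 kcal/mol up to the saddle point, -64.5 kcal/mol from end to end of the path. The saddle point in numbers: H7-C1 1.40 Å (bond order 0.37) and H7-C7 1.26 Å (bond order 0.53). At the saddle point the two forming and breaking bonds have come 39% of their way on the mean; its class, 74 steps computed alike, has a median of 48%, with eight of ten from 38% to 52%: this step lies at the lower edge of that span, within a point of its end. These steps split at their median reaction energy, -53.6 kcal/mol: the more downhill half has its saddle points at a median of 44%, the other half at 51%: in this class the bonds have come less far at the saddle points of the more downhill steps; this step is of the more downhill half. Three classes computed alike, in the order of their median reaction energies, each with that median and with the median of how far the bonds have come at its saddle points: this step's class, 74 steps: -53.6 kcal/mol, 48%; a Wolff rearrangement, 96 steps: -23.2 kcal/mol, 40%; a [1,7]-sigmatropic hydrogen shift, 167 steps: -1.8 kcal/mol, 49%. A next step of this step's class has 10 points to allow for around the class's median: eight of ten or more of its steps keep within that; less far the more downhill that next step is. At the more reliable ωB97M-V/def2-TZVP the median reaction energy for the Wolff rearrangement would be about -33 kcal/mol in place of -23.2 kcal/mol.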